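On sight of `c1(n(Cc2ccc(O[CH:5][c:6]3c(Cl)cccc3Cl)cc2)c2nccc(c2n1)C)CCC.c1ccccc1S(=O)([CH:2]=[CH2:4])=O>>c1c(Cn2c3c(nc2CCC)c(C)ccn3)ccc(O[C@@H:5]([CH2:4][CH:2]S(=O)(c2ccccc2)=O)[c:6]2c(Cl)cccc2Cl)c1`, the forecaster reasoned that the oxygen lone pair should donate into the singly occupied orbital at C5. The drawing shows an attack of a carbon radical on an alkene that bears an acceptor group. As drawn, C5 carries one hydrogen, the aryloxy oxygen and the dichlorophenyl ring through C6, while the phenyl vinyl sulfone bears its sulfonyl group on C2 and ends in the methylene carbon C4. C5-C4 forms, and C4-C2 becomes single. In the product the unpaired electron sits on C2, next to the sulfonyl group.

The forecaster reasoned that C5 should be fairly nucleophilic and well matched to the low-lying acceptor orbital of the alkene. That polar effect should lower the barrier. The forecaster thought that attack at the unsubstituted terminus would add little cost. Against this, the forecaster expected the stabilization of the radical by the oxygen and the aryl ring to be lost on addition. The two ortho chlorines should twist the ring and offset part of that loss, but they should also hinder C5 as it pyramidalizes. The forecaster judged that the sulfonyl group would give the product radical limited stabilization, so it expected a moderately exothermic step. The forecaster assumed that giving up favourable contacts between the partners would add to the barrier. It reasoned that the loss of soft modes would add a little more in free energy. The forecaster also reasoned that an exothermic step with a stabilized radical would leave the forming C5-C4 bond long at the saddle point.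

The origin of both geometries and energies is a neural network potential, OrbMol v2. Now to the energies: values are gas-phase free energy (low modes treated after Grimme, 1 atm and 298 K), counted from the complex of both partners. This step has an 11.5 kcal/mol barrier; the blind guess of 11.0 kcal/mol for the barrier turned out 0.5 kcal/mol too low. The calculation places beside it a reaction energy of -6.5 kcal/mol, from the first minimum to the last. Just one starting arrangement and conformer of the partners was followed.

The geometries begin with C4-C2 measuring 1.32 Å at the reactant end and a C5-C6 distance of 1.40 Å in the path's first minimum. Next come a C4-C2 distance of 1.36 Å in the transition structure and a C5-C6 distance of 1.45 Å at the saddle point. Then the optimised structures show C4-C2 at 1.48 Å at the end of the path, a C5-C6 distance of 1.51 Å at the end of the path and a C5-C4 distance of 1.55 Å at the end of the path. The new bond itself shows C5-C4 measuring 2.14 Å in the transition structure; the guess of 2.30 Å for C5-C4 was 0.16 Å too long. The potential approximates ωB97M-V/def2-TZVPD.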